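Look first at what is drawn. You have the ring `CO[c:1]1[cH:4][cH:7]o[cH:6]1`, five atoms with one oxygen among them, and a methoxy group on C1. C6 and C7 are the two ring carbons joined to that oxygen. The methoxy group therefore stands next to the reacting atom C6, and C7 carries only a hydrogen. The partner is an aldehyde: `FC[CH:3]=[O:5]` in the fluoro member and `COCC[CH:3]=[O:5]` in the methoxymethyl member. The step as drawn is `CO[c:1]1[cH:4][cH:7]o[cH:6]1.FC[CH:3]=[O:5]>>CO[C:1]1=[CH:4][C@H:7]2O[C@@H:6]1[C@H:3](CF)[O:5]2`. Which bonds form? Two of them, C6-C3 and C7-O5. Meanwhile C3-O5 drops to a single bond and C1-C4 rises to a double bond.

What has been changed? One group, on the methylene carbon joined to C3: a fluorine in one member, a methoxymethyl group in the other. That methylene carbon gains no bond, but its neighbour C3 does.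

What should such a change do? The forecaster reasoned that the furan ring would give electrons and the carbonyl would accept them. The forecaster reasoned that the fluorine would draw electron density from C3 and make the carbonyl a better acceptor. The forecaster thought that the ether oxygen of the other member would sit too far off to pull much, and that its chain would act like an ordinary alkyl group. The forecaster expected the fluoro member to have the lower barrier and expected a gap of a definite size.

Which energies are we talking about? Unless something else is named, an energy here is an electronic energy at ωB97M-V/def2-TZVP on geometries from B3LYP-D3(BJ)/def2-SVP in the gas phase and a barrier is counted from the separated molecules. Take the ranking of the two members: the blind forecast that the fluoro member would have the lower barrier holds: the barrier in electronic energy above the separated molecules at ωB97M-V/def2-TZVP//B3LYP-D3(BJ)/def2-SVP in the gas phase for the methoxymethyl member, 19.6 kcal/mol, is higher than that for the fluoro member, 15.2 kcal/mol. On the size of the gap, the blind forecast of 2.5 kcal/mol for the gap by which the fluoro member would lie below the other, both barriers taken in electronic energy above the separated molecules at ωB97M-V/def2-TZVP//B3LYP-D3(BJ)/def2-SVP in the gas phase, came out 1.9 kcal/mol too small, which counts as a hit. So what does the change do to the barrier? The barrier in electronic energy above the separated molecules at ωB97M-V/def2-TZVP//B3LYP-D3(BJ)/def2-SVP in the gas phase of the methoxymethyl member lies 4.4 kcal/mol above that of the fluoro member.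

Now you look inside each transition state, and you need one convention for that: charges are IAO charges and bond orders are Wiberg bond orders in the IAO basis, at B3LYP-D3(BJ)/def2-SVP. The changed group stands beside C3. The bond to ask about is therefore C6-C3, and you read it against C7-O5. At the transition state of the fluoro member, C7-O5 is less advanced than C6-C3, and C6-C3 is further along than C7-O5 at the transition state of the methoxymethyl member. How far have the two forming bonds come, and what sits on the other reacting atoms? The two members are about the same in the mean share of their change in bond order that the two forming bonds have made, the charge on C7, the charge on C3, the charge on O5 and the synchronicity, all at the transition state.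

One reacting atom remains, the ring carbon C6. The charge on C6 at the transition state of the fluoro member, 0.02 e, is more positive than that at the transition state of the methoxymethyl member, -0.01 e. Where do the saddle points stand along the path? The transition state is central in both members.

And where does the step end? The reaction energy in electronic energy between the separate, relaxed molecules of the two sides at ωB97M-V/def2-TZVP//B3LYP-D3(BJ)/def2-SVP in the gas phase for the methoxymethyl member, -5.1 kcal/mol, is higher than that for the fluoro member, -7.9 kcal/mol.

One last question: how do the two barriers look at the level of the geometries? The barrier in electronic energy above the separated molecules at B3LYP-D3(BJ)/def2-SVP in the gas phase for the methoxymethyl member, 17.4 kcal/mol, is higher than that for the fluoro member, 12.8 kcal/mol.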